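One reactant, `CO[CH:6]=[C:4]=O`, is methoxyketene: C6 carries a methoxy group and a hydrogen and is doubly bonded to C4, which also holds a doubly bonded oxygen. The other, `C[C:8](C)=[C:3]=O`, is dimethylketene: C8 carries two methyl groups and is doubly bonded to C3, which also holds a doubly bonded oxygen. The product side is `CO[C@@H:6]1[C:4](=O)[C:8](C)(C)[C:3]1=O`. As drawn, from left to right, this step is a [2+2] cycloaddition of two ketenes to a cyclobutane-1,3-dione.

The product is a single molecule built on a ring of four carbon atoms, with a ketone group at each of two opposite corners. Two bonds are new on the product side, and each joins one ketene to the other. C6-C3 forms between the methoxy-bearing carbon of one partner and the oxygen-bearing carbon of the other. C4-C8 forms between the oxygen-bearing carbon of the first partner and the dimethyl-substituted carbon of the second. C6-C4 drops to a single bond. C8-C3 drops to a single bond. In the ring, C6 stands opposite C8, and C4 stands opposite C3. The drawing gives C6 a stereo mark only because the labels tell its identical ring branches apart; C6 is not a stereocentre, and neither is C8, with its two identical methyl groups.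

Each reaction energy is taken between the separate, relaxed molecules of the two sides; all energies are electronic energies in the gas phase; the two levels differ in how the energy is computed, not in the structures: the geometries are those of B3LYP-D3(BJ)/def2-SVP. This step's reaction energy is -35.9 kcal/mol at B3LYP-D3(BJ)/def2-SVP and -29.6 kcal/mol at B3LYP-D3(BJ)/def2-TZVP; that is a shift of +6.3 kcal/mol. Within the class, over 52 counted steps, the shift has its median at +6.9 kcal/mol; +6.0 kcal/mol to +8.0 kcal/mol holds eight of ten; among those counted, this step lies inside that span. On a further step of the class, the reaction energy at B3LYP-D3(BJ)/def2-TZVP is estimated as the one at B3LYP-D3(BJ)/def2-SVP plus 6.9 kcal/mol, with a margin of 1.1 kcal/mol (how far that span reaches from its median); it is the shift's spread that the margin measures: how near either level comes to the true value is another matter. Worked on this step, -35.9 kcal/mol plus 6.9 kcal/mol makes -29.0 kcal/mol; the value computed at B3LYP-D3(BJ)/def2-TZVP is -29.6 kcal/mol, a gap of 0.6 kcal/mol, inside the margin. With the geometries unchanged, a better level, ωB97M-V/def2-TZVP, gives this step a reaction energy of -36.8 kcal/mol.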